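`c1ccc([C:2](=[O:7])[SiH3:5])cc1>>c1ccc([C:2][O:7][SiH3:5])cc1`

`O=[N+]([O-])c1cccc([C:2](=[O:7])[SiH3:5])c1>>O=[N+]([O-])c1cccc([C:2][O:7][SiH3:5])c1`

The two reactions drawn here belong to one class: read from left to right, each is a 1,2-shift of silicon from carbon to oxygen in an acylsilane.

The phenyl member and the 3-nitrophenyl member share the same three reacting atoms: C2, O7 and Si5. In each reactant C2 is a carbonyl carbon with three neighbours: O7, held by a double bond; Si5, the silicon of a silyl group that also carries three hydrogens; and one carbon of a benzene ring. In both reactions the Si5-O7 bond forms and the Si5-C2 bond breaks. The C2-O7 bond drops to a single bond. The bond from C2 to the ring stands in both reactants and both products. The one group that is changed is the aryl group on C2: phenyl in the phenyl member, 3-nitrophenyl in the 3-nitrophenyl member. The nitro group sits on the ring, meta to the ring carbon bonded to C2, with one ring carbon between them. That ring carbon bonded to C2 is the neighbour of a reacting atom; the nitro group stands beyond it and is bonded to no reacting atom. Each product is a silyloxycarbene: C2 has two bonds, one to O7 and one to the ring, and O7 links C2 to Si5.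

Each structure is the one optimised at B3LYP-D3(BJ)/def2-SVP, whatever the level of its energy; the zero of both barriers is the reactant at its lowest located minimum; a gap is called only where it is larger than 1.0 kcal/mol; the barriers are told in electronic energy, in the gas phase. At B3LYP-D3(BJ)/def2-SVP the barrier is 35.0 kcal/mol for the phenyl member and 36.3 kcal/mol for the 3-nitrophenyl member, a gap of 1.3 kcal/mol with the phenyl member as the lower. The phenyl member's barrier stands at 31.4 kcal/mol and the 3-nitrophenyl member's at 32.6 kcal/mol at B3LYP-D3(BJ)/def2-TZVP: the phenyl member has the lower one, by 1.2 kcal/mol. The phenyl member's barrier moves by -3.6 kcal/mol from B3LYP-D3(BJ)/def2-SVP to B3LYP-D3(BJ)/def2-TZVP, the 3-nitrophenyl member's by -3.7 kcal/mol; the gap, the 3-nitrophenyl member's barrier less the phenyl member's, goes from +1.3 kcal/mol to +1.2 kcal/mol: a move of 0.1 kcal/mol. Taking the counted pairs of the class together, 98 pairs of 80 reactions, the sizes of the moves have these medians: 3.5 kcal/mol for a barrier, 0.2 kcal/mol for a gap; for eight of ten gaps the move is 0.5 kcal/mol or less; of the 60 pairs whose gap is called at B3LYP-D3(BJ)/def2-SVP, the order is kept at B3LYP-D3(BJ)/def2-TZVP by 57, turned round by none and too close to call for 3; the count holds this pair too. Where a further pair of the class comes in, the gap at B3LYP-D3(BJ)/def2-SVP stands for the gap at B3LYP-D3(BJ)/def2-TZVP, give or take 0.5 kcal/mol in eight cases of ten; the barriers themselves move at least twice as far: 3.5 kcal/mol in the median against 0.2 kcal/mol; these numbers are on the change of level alone, not on how true either level is. Worked on this pair: a move of 0.1 kcal/mol, within the 0.5 kcal/mol that eight of ten keep; the phenyl member has the lower barrier at B3LYP-D3(BJ)/def2-SVP and at B3LYP-D3(BJ)/def2-TZVP alike: the order holds.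

How often such an estimate holds was counted on some computed cases of the class; for further cases it may hold less often.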